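A first look at the structures takes in the step as drawn: `c1ccc(-c2c[c:7]([O:6][CH2:11][CH:9]=[CH2:1])[cH:8][cH:2][cH:3]2)cc1>>C1=C(c2ccccc2)[CH:3]=[CH:2][C@H:8]([CH2:1][CH:9]=[CH2:11])[C:7]1=[O:6]`. The step drawn here, read from left to right, is a Claisen-type [3,3]-sigmatropic rearrangement of an allyl vinyl or allyl aryl ether, sulfide or amine. On the left stands a benzene ring with two substituents. O6 joins the ring carbon C7 to an allyl group, a chain of three carbons, C11, C9 and C1, which ends in a double bond between C9 and C1. C8 is a ring neighbour of C7 and carries a hydrogen. A phenyl group sits on the ring carbon bonded to C3. On the right, C8 carries the three-carbon chain through C1, and the double bond of the chain lies between C9 and C11. C7 is now a carbonyl carbon, and the six-membered ring is a cyclohexadienone in which C8 is a stereogenic carbon with one hydrogen. One bond forms and one breaks: C8-C1 forms and O6-C11 breaks. As drawn, C7-O6 rises to a double bond, C11-C9 rises to a double bond, and C2-C3 rises to a double bond. C9-C1 drops to a single bond, C8-C7 drops to a single bond, and C8-C2 drops to a single bond. The atoms O6, C11, C9, C1, C8 and C7 make up a ring of six at the transition state, and on this path they lie roughly as in the boat form of cyclohexane.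

The forecaster reasoned that giving up the benzene ring would push the barrier above that of an aliphatic allyl vinyl ether. It reasoned that the phenyl group would change the barrier only marginally. It expected no acceleration from the unsubstituted allyl carbons. The forecaster expected the boat to lie above the chair, since the boat would force eclipsing between the allyl fragment and the ring. It guessed a boat barrier above its estimate for the chair. The forecaster pictured O6-C11 stretched and C8-C1 still long at the transition state. It concluded that both bonds would have come roughly equally far, so the transition state should be central.

Turning to the energies, energies are given in free energy (low modes after Grimme, 1 M) at ωB97M-V/def2-TZVP//B3LYP-D3(BJ)/def2-SVP in the gas phase and a barrier is counted from the reactant at its lowest located minimum, unless something else is named. The path has a single stage. Its saddle point carries a single imaginary frequency of 358i cm-1. The two end structures are separated by a reaction energy of 8.1 kcal/mol between the reactant and the product, each at its lowest located minimum, in free energy (low modes after Grimme, 1 M) at ωB97M-V/def2-TZVP//B3LYP-D3(BJ)/def2-SVP in the gas phase. For the saddle point the calculation gives a barrier of 43.9 kcal/mol above the reactant at its lowest located minimum, in free energy (low modes after Grimme, 1 M) at ωB97M-V/def2-TZVP//B3LYP-D3(BJ)/def2-SVP in the gas phase. The blind forecast of 38.0 kcal/mol for the barrier in free energy (low modes after Grimme, 1 M) above the reactant at its lowest located minimum at ωB97M-V/def2-TZVP//B3LYP-D3(BJ)/def2-SVP in the gas phase lies 5.9 kcal/mol under the calculated value.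

Attention now moves from energy to geometry, beginning with the bond that breaks. That bond appears as O6-C11 at 1.42 Å at the reactant end of the path and as O6-C11 at 2.19 Å at the transition state. The forecast of 2.00 Å for O6-C11 is 0.19 Å shorter than the calculated value. The bond that forms comes next. Its two values along the path are C8-C1 at 1.56 Å at the product end of the path and C8-C1 at 2.26 Å at the transition state. The forecast of 2.25 Å for C8-C1 is 0.01 Å shorter than the calculated value and counts as a hit.

The remaining question is how far each bond has travelled, and here bond orders are Wiberg bond orders in the IAO basis and charges are IAO charges, at B3LYP-D3(BJ)/def2-SVP. Around the carbon that becomes the carbonyl carbon, the saddle point shows C7-O6 with a bond order of 1.46 at the transition state and C8-C7 with a bond order of 1.17. Along the allyl chain the optimised structure has C11-C9 with a bond order of 1.53 and C9-C1 with a bond order of 1.42. Further round the ring stand C8-C2 with a bond order of 1.27 and C2-C3 with a bond order of 1.58. At the oxygen end of the breaking bond the path pairs O6 with a charge of -0.33 e at the reactant end of the path with O6 with a charge of -0.46 e at the transition state. At the carbon end it pairs C11 with a charge of -0.04 e at the reactant end of the path with C11 with a charge of -0.16 e at the transition state. The two bonds that form and break in the drawing stand at C8-C1 with a bond order of 0.35 and O6-C11 with a bond order of 0.25. C8-C1 has covered 37% of the way to its product bond order, and O6-C11 has covered 73% of the way to its product bond order. By this measure O6-C11 is ahead of C8-C1, against the forecaster's guess that both bonds would have come roughly equally far. The two forming and breaking bonds have made 55% of their change in bond order on average. On the position of the saddle point along the path, the blind forecast that the transition state would be central holds: the saddle point is central.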